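We begin at the board with the bonds that change in this step: `[RhH:1]<-1(<-[P:4](C2CCCCC2)(C2CCCCC2)C2CCCCC2)(<-[CH:3](CO[C@]2(OC(Nc3ccc(F)c(c32)F)=O)C(F)(F)F)=[CH2:2]1)(<-[C-]#[O+])<-[C-]#[O+]>>[Rh:1](<-[C-]#[O+])(<-[P:4](C1CCCCC1)(C1CCCCC1)C1CCCCC1)(<-[C-]#[O+])[C@H:3]([CH3:2])CO[C@@]1(c2c(ccc(F)c2F)NC(O1)=O)C(F)(F)F`. As drawn, C2-H1 forms, and Rh1-H1 and Rh1-C2 break. The step is a hydride shift from rhodium to the end carbon of a bound alkene. An arrow marks a ligand atom that lends electrons to the metal, and arrows from neighbouring carbons stand together for one side-on hold. The geometries and energies were obtained with OrbMol v2, which is a neural network potential. In the starting complex Rh1 holds tricyclohexylphosphine and two carbon monoxide ligands. The same metal also holds H1 and the alkene carbons C2 and C3. C3 carries a methylene that leads through an oxygen to a ring carbon bearing a trifluoromethyl group. That carbon belongs to a six-membered ring holding oxygen and nitrogen, fused to a benzene ring with two fluorines. In the end structure, C2 is a methyl group on C3, and C3 is bonded directly to Rh1.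

How does the alkene stand toward H1 before the hydrogen moves? At the start the alkene lies across the line from Rh1 to H1, so its turn is part of the climb. How far has H1 left Rh1 when it meets C2? At the outset Rh1-H1 is 1.56 Å, at the top 1.61 Å. C2-H1 runs from 1.64 Å at the top to 1.09 Å at the finish. Rh1-C2 is 2.23 Å at the top. At the top Rh1-C3 reads 2.13 Å. At the top the angle Rh1-H1-C2 comes to 87°. How do the alkene bond and the phosphine respond along the way? At the outset C3-C2 is 1.40 Å, at the top 1.43 Å, at the finish 1.54 Å. Rh1-P4 passes from 2.41 Å at the outset to 2.36 Å at the top.

What does the climb cost? OrbMol v2 was fitted to ωB97M-V/def2-TZVPD, and a small network taught at this level on similar steps corrected its electronic energies. We now turn to the energies. Numbers mean gas-phase electronic energy, counted from the starting minimum. We read off a climb of 14.4 kcal/mol to the saddle point. The path was traced from a single starting conformer. The step ends 3.3 kcal/mol below its start, and the board now carries a barrier of 17.7 kcal/mol for the way back. Electronic energies contain no zero-point energy, while a hydrogen moves in this step. Forms with the ligands rearranged were not computed.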